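We start at the frontier orbitals of the two molecules on the board, and the step we want them for is `c1csc([C:7]#[N+:3][O-:8])c1.C[C:2]#[C:1]C>>C[c:2]1[c:7](-c2cccs2)[n:3][o:8][c:1]1C`. Partner A is `[O-:8][N+:3]#[C:7]c1cccs1`, which bears N3, C7 and O8, and partner B is `C[C:2]#[C:1]C`, which bears C1 and C2. Partner A has the HOMO of partner A at -6.3 eV at B3LYP-D3(BJ)/def2-SVP and the LUMO of partner A at -1.7 eV at B3LYP-D3(BJ)/def2-SVP. Partner B has the HOMO of partner B at -6.8 eV at B3LYP-D3(BJ)/def2-SVP and the LUMO of partner B at 1.5 eV at B3LYP-D3(BJ)/def2-SVP. Which partner hands electrons to which? Let us pair the orbitals across the two molecules: the gap from the HOMO of partner A to the LUMO of partner B at B3LYP-D3(BJ)/def2-SVP, 7.8 eV, is larger than the gap from the HOMO of partner B to the LUMO of partner A at B3LYP-D3(BJ)/def2-SVP, 5.1 eV. We keep that question on the board until we reach the saddle point.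

The step drawn here, read from left to right, is a 1,3-dipolar cycloaddition of a nitrile oxide to an alkyne.

Now let us read the drawing. C7 carries the thiophene ring and is drawn triple to N3, and N3 is bonded to O8. N3 has a formal positive charge and O8 a formal negative one. In partner B, C2-C1 is drawn triple, with a methyl group on each of its two carbons. Two bonds form, C7-C2 and O8-C1. In the product, C7, N3, O8, C1 and C2 make up a ring of five atoms, with the thiophene ring and the two methyl groups still in their places.

Before we talk about bond changes, we need our terms: the charges are IAO charges and the bond orders are of Wiberg's kind, in the IAO basis, at B3LYP-D3(BJ)/def2-SVP. Now the open questions. How long are the two new contacts at the saddle point, how far has each come, and what is happening inside the partners?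

The optimised saddle point has C7-C2 at 2.25 Å and O8-C1 at 2.32 Å at the transition state. For comparison, the product end has a C7-C2 distance of 1.44 Å at the product end of the path and an O8-C1 distance of 1.35 Å. Turning to the bond orders, the bond order of C7-C2 at the transition state, 0.25, is larger than that of O8-C1, 0.19. C7-C2 has made 21% of its change in bond order at the transition state, and O8-C1 has made 17% of its change in bond order. On average the two forming bonds stand at 19% of their change in bond order. The saddle point is early. The balance between the two new bonds comes out as a synchronicity of 0.89 at the transition state. Inside the partners, the same structure carries a C7-N3 bond order of 2.04 at the transition state, a C2-C1 bond order of 2.52 and an N3-O8 bond order of 1.41.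

Back to the question we left on the board: where do the electrons go? Partner B has given up 0.04 e of charge at the transition state, and partner A has taken up 0.04 e of charge at the transition state.

What does the path look like across the saddle point? The structure has a single imaginary frequency of 425i cm-1, and the path runs in one stage.

That leaves the energies, so how high is the climb, and where does the step end? For these, the level is ωB97M-V/def2-TZVP//B3LYP-D3(BJ)/def2-SVP in the gas phase, the energies are given in free energy (low modes after Grimme, 1 M) and a barrier is counted from the complex of the two partners, unless something else is named. The calculation gives a barrier of 22.4 kcal/mol above the complex of the two partners, in free energy (low modes after Grimme, 1 M) at ωB97M-V/def2-TZVP//B3LYP-D3(BJ)/def2-SVP in the gas phase. At the end of the step stands a reaction energy that comes to -72.0 kcal/mol between the minima at the two ends of the path, in free energy (low modes after Grimme, 1 M) at ωB97M-V/def2-TZVP//B3LYP-D3(BJ)/def2-SVP in the gas phase.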